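The question: for `C[C@H:7]1[CH:3]=[C:5](C=O)[CH2:1][S:9]1(=O)=O>>C/[CH:7]=[CH:3]\[C:5](C=O)=[CH2:1].O=[S:9]=O`, which bonds change, where on the path does the transition state lie, how high is the barrier, and do the bonds change together or one after the other?

The answer starts from the drawn reactant, `C[C@H:7]1[CH:3]=[C:5](C=O)[CH2:1][S:9]1(=O)=O`. It is a five-membered ring of four carbon atoms and one sulfur atom, with one double bond in the ring. S9 carries two oxygen atoms and is bonded to two ring carbons, C7 and C1. C7 bears a methyl group and one hydrogen, and it is the only stereocentre of the molecule. C1 is a methylene group, with two hydrogens. Next to C1 stands C5, which bears the formyl group; next to C7 stands C3, which bears one hydrogen. C3 and C5 are the two carbons of the ring double bond. The two carbons on sulfur are thus different: one has the methyl group on it, and the other has the formyl group on its neighbour.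

As drawn, from left to right, this step is a cheletropic loss of sulfur dioxide from a 3-sulfolene to a diene.

Set side by side, the two ends of the reaction show which bonds must change. C7-S9 breaks and C1-S9 breaks, and S9 leaves with its two oxygen atoms as `O=S=O`. C7-C3 rises to a double bond, C5-C1 rises to a double bond, and C3-C5 drops to a single bond. The four ring carbons stay joined in a chain as `C/[CH:7]=[CH:3]\[C:5](C=O)=[CH2:1]`, with the methyl group still on C7 and the formyl group still on C5. C1 is now a terminal methylene and C7 is a doubly bonded carbon, so the stereocentre of the reactant is gone.

Three points are open. Where on the path does the transition state lie? How high is it? Do the two carbon-sulfur bonds break together or one after the other?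

Unless something else is named, an energy here is an electronic energy at B3LYP-D3(BJ)/def2-SVP in the gas phase, and a barrier is counted from the minimum at the reactant end of the path. By bond order is meant the Wiberg bond order in the IAO basis, by charge the IAO charge.

The bonds to watch along the path are the two that hold sulfur in the ring, each with its length and its bond order. 50% into the stretch of the path in which the bonds change, the electronic energy at B3LYP-D3(BJ)/def2-SVP in the gas phase stands at 22.7 kcal/mol above the minimum at the reactant end of the path; C7-S9 is 2.42 Å long (bond order 0.30), C1-S9 is 2.25 Å long (0.40).

The next thing to locate is the saddle point itself. The transition state lies at 54% of the stretch of the path in which the bonds change. Judged by how far the bond changes have come, the transition state is late.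

How high is that saddle point? The calculation gives a barrier in electronic energy above the minimum at the reactant end of the path at B3LYP-D3(BJ)/def2-SVP in the gas phase that comes to 22.9 kcal/mol. Beside it stands a barrier in electronic energy above the minimum at the reactant end of the path at ωB97M-V/def2-TZVP//B3LYP-D3(BJ)/def2-SVP in the gas phase that comes to 37.8 kcal/mol.

Now the question of how the two carbon-sulfur bonds go. Along the path the bonds change in one stage. For each bond on its own, C7-S9 is half changed at 42% of the stretch of the path in which the bonds change, and C1-S9 is half changed at 52% of that stretch.

Beyond the saddle point, the same two bonds to sulfur are again the ones to read. 97% into the stretch of the path in which the bonds change, the electronic energy at B3LYP-D3(BJ)/def2-SVP in the gas phase stands at 13.7 kcal/mol above the minimum at the reactant end of the path; C7-S9 is 2.87 Å long (bond order 0.05), C1-S9 is 2.76 Å long (0.07).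

The point at 97% of that stretch is not the path's end: its energy stands 10.0 kcal/mol above the minimum at the product end of the path. The step has a reaction energy of 3.7 kcal/mol in electronic energy between the minima at the two ends of the path at B3LYP-D3(BJ)/def2-SVP in the gas phase. For steps of this kind the more reliable ωB97M-V/def2-TZVP puts the reaction energy about 13 kcal/mol higher than B3LYP-D3(BJ)/def2-SVP does, which would make it about +17 kcal/mol for this step.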